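In `Fc1ccc([CH2:3][C:8]Cl)cc1>>Fc1ccc(/[CH:3]=[CH:8]/Cl)cc1` one bond has to form, H3-C8, and one has to break, H3-C3. The hydrogen H3 starts on C3, the carbon that carries the fluorinated benzene ring, and ends on C8, the carbon that carries chlorine. In the reactant as drawn, C8 is bonded to C3 and to chlorine alone; in the product it is bonded to C3, chlorine and H3. Between the same two carbons, C3-C8 rises to a double bond. The step drawn here, read from left to right, is a 1,2-shift of hydrogen in a singlet carbene.

How high is the saddle point that separates these two structures? What happens to that height on passing from one kind of energy to the next? From which point of the path is it counted? In what comes, energies are given in electronic energy at ωB97M-V/def2-TZVP//B3LYP-D3(BJ)/def2-SVP in the gas phase and a barrier is counted from the reactant at its lowest located minimum, unless something else is named. Starting from the bare electronic energy, the calculation assigns the step a barrier that comes to 7.7 kcal/mol in electronic energy above the reactant at its lowest located minimum at ωB97M-V/def2-TZVP//B3LYP-D3(BJ)/def2-SVP in the gas phase.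

Zero-point energy is the first term to enter, and with it the same saddle point carries a barrier that comes to 5.8 kcal/mol in electronic energy with zero-point energy above the reactant at its lowest located minimum at ωB97M-V/def2-TZVP//B3LYP-D3(BJ)/def2-SVP in the gas phase. The enthalpy of activation is the enthalpy of the saddle point minus the enthalpy of the reactant. In these terms the step has a barrier that comes to 5.5 kcal/mol in enthalpy above the reactant at its lowest located minimum at ωB97M-V/def2-TZVP//B3LYP-D3(BJ)/def2-SVP in the gas phase. Put as a shift, going from electronic energy to enthalpy at B3LYP-D3(BJ)/def2-SVP in the gas phase lowers the barrier, counted from the reactant at its lowest located minimum, by 2.2 kcal/mol. Free energy comes next, first with every mode treated as harmonic: the calculation arrives at a barrier that comes to 6.9 kcal/mol in free energy (harmonic, 1 atm) above the reactant at its lowest located minimum at ωB97M-V/def2-TZVP//B3LYP-D3(BJ)/def2-SVP in the gas phase. For this kind, going from electronic energy to free energy (harmonic, 1 atm) at B3LYP-D3(BJ)/def2-SVP in the gas phase moves the barrier, counted from the reactant at its lowest located minimum, by 0.8 kcal/mol: the two values count as about the same. The treatment of low modes is the next choice, and it yields a barrier that comes to 6.2 kcal/mol in free energy (low modes after Grimme, 1 atm) above the reactant at its lowest located minimum at ωB97M-V/def2-TZVP//B3LYP-D3(BJ)/def2-SVP in the gas phase. Here going from electronic energy to free energy (low modes after Grimme, 1 atm) at B3LYP-D3(BJ)/def2-SVP in the gas phase lowers the barrier, counted from the reactant at its lowest located minimum, by 1.5 kcal/mol. The standard state is the last choice on this ladder. With the other standard state, the harmonic free energy gives a barrier that comes to 6.9 kcal/mol in free energy (harmonic, 1 M) above the reactant at its lowest located minimum at ωB97M-V/def2-TZVP//B3LYP-D3(BJ)/def2-SVP in the gas phase. The treatment of low modes at that standard state gives a barrier that comes to 6.2 kcal/mol in free energy (low modes after Grimme, 1 M) above the reactant at its lowest located minimum at ωB97M-V/def2-TZVP//B3LYP-D3(BJ)/def2-SVP in the gas phase.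

All of these values share one zero, the reactant at its lowest located minimum. The minimum at the reactant end of the path is a starting point of its own, and counted from there the electronic energy gives a barrier that comes to 7.8 kcal/mol in electronic energy above the minimum at the reactant end of the path at ωB97M-V/def2-TZVP//B3LYP-D3(BJ)/def2-SVP in the gas phase.

Where does the step lead? The step has a -64.8 kcal/mol reaction energy in electronic energy between the minima at the two ends of the path at B3LYP-D3(BJ)/def2-SVP in the gas phase. The step shows a -59.9 kcal/mol reaction energy in electronic energy between the minima at the two ends of the path at ωB97M-V/def2-TZVP//B3LYP-D3(BJ)/def2-SVP in the gas phase.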